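`CS[C:3]1=[C:4](C)[C@H:7]2[O:5][C:9](=O)[C@:2]1(Cl)[CH:11]=[CH:10]2>>O=[C:9]=[O:5].CS[c:3]1[c:2](Cl)[cH:11][cH:10][cH:7][c:4]1C`

`CS[C:3]1=[C:4](C)[C@@H:7]2[O:5][C:9](=O)[C@@:2]1(F)[CH:11]=[CH:10]2>>O=[C:9]=[O:5].CS[c:3]1[c:2](F)[cH:11][cH:10][cH:7][c:4]1C`

The two reactions drawn here belong to one class: read from left to right, each is a retro-Diels-Alder loss of carbon dioxide from the bicyclic adduct of a 2-pyrone and an alkyne.

The single change between the two structures is the atom on C2: chlorine in the chloro member, fluorine in the fluoro member. Each reactant is a bridged bicyclic lactone with C2 and C7 as its bridgeheads. Three bridges join these atoms: C3 and C4, linked by a double bond; C11 and C10, also linked by a double bond; and C9 and O5, the lactone bridge, in which C9 carries the carbonyl oxygen. C3 bears a methylthio group, C4 a methyl group and C7 a hydrogen atom. In both reactions two bonds break, C2-C9 and C7-O5, and no new bond forms between separate atoms. The halogen thus stands on an atom that loses a bond, and C2 is also the bridgehead attached to the carbonyl carbon C9. C9 and O5 leave with the carbonyl oxygen as carbon dioxide, and O5-C9 rises to a double bond. The carbons C2, C3, C4, C7, C10 and C11 remain as a benzene ring. This second product carries the halogen on C2, the methylthio group on C3 and the methyl group on C4.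

The barriers are given in electronic energy, in the gas phase; a gap is called only where it is larger than 1.0 kcal/mol; each structure is the one optimised at B3LYP-D3(BJ)/def2-SVP, whatever the level of its energy; for either member a barrier is the height above the reactant at its lowest located minimum.

The chloro member comes to a barrier of 15.3 kcal/mol at B3LYP-D3(BJ)/def2-SVP, the fluoro member to one of 14.0 kcal/mol; the fluoro member's is the lower by 1.3 kcal/mol.

At B3LYP-D3(BJ)/def2-TZVP, the chloro member has a barrier of 13.8 kcal/mol and the fluoro member one of 12.4 kcal/mol; the fluoro member's is the lower by 1.4 kcal/mol.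

The barriers move by -1.5 kcal/mol for the chloro member and by -1.6 kcal/mol for the fluoro member between B3LYP-D3(BJ)/def2-SVP and B3LYP-D3(BJ)/def2-TZVP; the fluoro member's barrier less the chloro member's makes a gap of -1.3 kcal/mol before the change and of -1.4 kcal/mol after, a move of 0.1 kcal/mol.

Among 329 counted pairs that 247 reactions of the class form, a single barrier moves by a median of 1.6 kcal/mol, the gap of a pair by a median of 0.2 kcal/mol, signs left aside; eight of ten gaps stay within 0.3 kcal/mol; taken over the 129 pairs whose gap is called at B3LYP-D3(BJ)/def2-SVP: the same order at B3LYP-D3(BJ)/def2-TZVP in 111, the other order in none, too close to call in 18; this pair is one of those counted.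

Where a further pair of the class comes in, the estimate of the gap at B3LYP-D3(BJ)/def2-TZVP is the gap at B3LYP-D3(BJ)/def2-SVP, to within 0.3 kcal/mol in eight cases of ten; the barriers themselves move at least twice as far: 1.6 kcal/mol in the median against 0.2 kcal/mol; what is counted is what the change of level does to a pair's gap, not the error of either level.

Here the gap moves by 0.1 kcal/mol, which is within the allowance of 0.3 kcal/mol; and the order stands: the lower barrier is the fluoro member's at B3LYP-D3(BJ)/def2-SVP and at B3LYP-D3(BJ)/def2-TZVP.

How often such an estimate holds was counted on some computed cases of the class; for further cases it may hold less often.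

B3LYP-D3(BJ)/def2-TZVP puts the barriers too low: on the same geometries ωB97M-V/def2-TZVP gives 20.5 kcal/mol for the chloro member and 19.5 kcal/mol for the fluoro member.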